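In `C[C:8]#[CH:1].COC(=O)C[S:5][OH:6]>>COC(=O)C[S@@:5]([C:8](C)=[CH2:1])=[O:6]`, a methyl group sits on C8 of the triple bond of propyne, a terminal alkyne, while C1 at the other end of that triple bond carries one hydrogen. The other reactant is a sulfenic acid, in which S5 is bonded to O6 and O6 carries H6. The remaining substituent on S5 is a methylene carbon, and this carbon stands between S5 and the carbonyl carbon of a methyl ester group. As drawn, both reactants combine in a single step. O6-H6 breaks and C1-H6 forms, which moves H6 from oxygen to the terminal alkyne carbon; in the same step C8-S5 forms, joining sulfur to the methyl-bearing alkyne carbon. The product is a vinyl sulfoxide. Its C8 now bears S5 and is joined to C1 by a double bond, its C1 is a methylene end that includes H6, and its S5 bears a doubly bonded oxygen and is drawn as a stereocentre of one configuration.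

Of this reaction's class 37 reactions are computed by us and summarised on a card (the numbers of one class's reactions, counted together); each is, as drawn, a syn addition of a sulfenic acid to an alkyne over five centres, giving the vinyl sulfoxide; they all pair ethyne with a sulfenic acid, or a terminal alkyne with methanesulfenic acid or another sulfenic acid; their size: 10 to 16 non-hydrogen atoms in all. From one of the card's reactions to the next the group on the triple bond and the group on the sulfur of a sulfenic acid change. The level is ωB97M-V/def2-TZVP//B3LYP-D3(BJ)/def2-SVP in the gas phase, the energies are electronic, and a barrier counts from the separated molecules. The card's barriers: median 13.1 kcal/mol; eight in ten from 11.6 kcal/mol to 16.1 kcal/mol. The card checks itself: one member is left out and estimated by the median of the rest, and so each in turn; the mean miss is 1.6 kcal/mol, and for 73% of the members the estimate comes within two kcal/mol. For this reaction the estimate, the median of the other members, is 13.0 kcal/mol. This reaction's own calculation finds a barrier of 15.6 kcal/mol. The range of eight in ten of the card's barriers has this one inside it. The estimate missed by 2.6 kcal/mol, too low; that is larger than the card's mean error of 1.6 kcal/mol. At the saddle point, for C1-H6 the card's middle eight tenths run from 1.38 Å to 1.49 Å, the card's estimate is 1.44 Å, the calculated length 1.39 Å; for C8-S5 the card's middle eight tenths run from 2.36 Å to 2.46 Å, the card's estimate is 2.39 Å, the calculated length 2.45 Å; for O6-H6 the card's middle eight tenths run from 1.13 Å to 1.21 Å, the card's estimate is 1.17 Å, the calculated length 1.20 Å.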